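In `C/[N+:1]([O-:2])=[CH:9]/C1CC1.CS[C:6]#[C:5]C>>CS[C:6]1=[C:5](C)[C@@H:9](C2CC2)[N:1](C)[O:2]1`, C9-C5 and O2-C6 have to be made: what has to break, and what does each molecule bring?

The step drawn here, read from left to right, is a 1,3-dipolar cycloaddition of a nitrone to an alkyne.

Start on the left with the nitrone, whose formal charges stand on neighbouring atoms: plus on N1, minus on O2. N1 also carries a methyl group and is double-bonded to C9, and C9 bears a cyclopropyl group and one hydrogen. The alkyne has its triple bond between C5 and C6; C5 carries a methyl group, and C6 carries a methylsulfanyl group, attached through sulfur. The new bond C9-C5 forms between the carbon end of the nitrone and the methyl-bearing alkyne carbon. The new bond O2-C6 forms between the nitrone oxygen and the sulfur-bearing alkyne carbon. Nothing has to break outright: no atom leaves, and every atom of both molecules ends up in the one product. C9-N1 drops to a single bond, and C5-C6 drops to a double bond. The right side is a single neutral molecule with a five-membered ring of O2, N1, C9, C5 and C6, and the formal charges on N1 and O2 are gone. C9 is now a stereocentre, drawn with one defined configuration.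

The two reaction energies told here are taken between the separate, relaxed molecules of the two sides, as the product side's energy less the reactant side's; everything here is at B3LYP-D3(BJ)/def2-SVP in the gas phase, the geometries and harmonic frequencies too; in this class two molecules become one. The electronic reaction energy of this step, -48.2 kcal/mol, becomes -44.6 kcal/mol with zero-point energy: the correction amounts to +3.6 kcal/mol. Zero-point energy is what vibrations hold even at absolute zero; two molecules end as one, so free motion has turned into further vibrations, and the product side holds more zero-point energy. Over all 22,029 computed steps in which two molecules become one, whatever their class, none larger than 28 non-hydrogen atoms, the median correction is +4.5 kcal/mol, four in five from +3.4 kcal/mol to +5.6 kcal/mol; a step of an unknown class can go by this: add 4.5 kcal/mol to its electronic reaction energy, give or take 1.1 kcal/mol. That margin comes from the classes counted, most of them cycloadditions, and holds less often outside them. Within the class, over 424 counted steps, the correction has its median at +3.9 kcal/mol; +3.3 kcal/mol to +4.3 kcal/mol holds four of five; this step's own correction lies inside that range. The class's rule gives a further step's reaction energy with zero-point energy as its electronic reaction energy plus 3.9 kcal/mol, give or take 0.6 kcal/mol (how far that range reaches from its median); the margins told here describe the correction's spread, not the reaction energy's accuracy. For this step the count of molecules alone leads to -43.7 kcal/mol, the calculation to -44.6 kcal/mol: a gap of 0.9 kcal/mol, inside the count's margin of 1.1 kcal/mol. The class's rule yields -48.2 kcal/mol plus 3.9 kcal/mol, that is -44.3 kcal/mol, and leaves 0.3 kcal/mol to the computed -44.6 kcal/mol: inside the class's margin of 0.6 kcal/mol; of the two the class's rule lands nearer.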